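`c1coc([C@H:9]2[CH:7]=[CH:8][O:3]2)n1`

A: The bonds that have to be broken and remade are O3-C9, O3-C8, C7-C9 and C8-C7, in `c1coc([C@H:9]2[CH:7]=[CH:8][O:3]2)n1>>c1coc(/[CH:9]=[CH:7]\[CH:8]=[O:3])n1`.

B: Take them one at a time. Which of them is lost outright?

A: O3-C9 breaks. O3-C8 rises to a double bond, C7-C9 rises to a double bond, and C8-C7 drops to a single bond. Every one of these pairs of atoms is already bonded on the left, so no link forms between atoms that were apart.

B: What does the left side look like around those atoms?

A: It holds a four-membered ring of one oxygen and three carbons. Its double bond joins C7 and C8, and C9 carries the oxazole. On the right that ring is gone: O3 is the oxygen of an aldehyde group on C8, and C9 still carries the oxazole.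

B: Does any hydrogen move?

A: C9, C7 and C8 each carry one hydrogen on both sides, and O3 carries none.

B: Name the step, then.

A: As drawn, from left to right, this step is a four-electron ring opening of a 2H-oxete.

B: Now to the path. What are the conventions?

A: Energies are given in electronic energy at B3LYP-D3(BJ)/def2-SVP in the gas phase, unless something else is named, and a barrier is counted from the minimum at the reactant end of the path. By bond order is meant the Wiberg bond order in the IAO basis, by charge the IAO charge.

B: Which bond do we watch along the way?

A: Look at O3-C9: at 7% of the stretch of the path in which the bonds change the electronic energy at B3LYP-D3(BJ)/def2-SVP in the gas phase is 5.4 kcal/mol above the minimum at the reactant end of the path, with O3-C9 at 1.63 Å (bond order 0.82).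

B: Do the bonds change in a single run, or in separate stages?

A: Along the path the bonds change in one stage.

B: At what point on the path does O3-C9 pass the middle of its change?

A: O3-C9 reaches half of its change at 58% of the stretch of the path in which the bonds change.

B: And where does the transition state lie?

A: The transition state lies at 60% of that stretch, and judged by how far the bond changes have come, the transition state is central.

B: How high is it?

A: The climb comes out as a barrier in electronic energy above the minimum at the reactant end of the path at B3LYP-D3(BJ)/def2-SVP in the gas phase that comes to 23.3 kcal/mol. Beside it stands a barrier in electronic energy above the minimum at the reactant end of the path at ωB97M-V/def2-TZVP//B3LYP-D3(BJ)/def2-SVP in the gas phase that comes to 29.2 kcal/mol.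

B: What does O3-C9 look like on the far side of the transition state?

A: Look at O3-C9 once more: at 72% of the stretch of the path in which the bonds change the electronic energy at B3LYP-D3(BJ)/def2-SVP in the gas phase is 21.2 kcal/mol above the minimum at the reactant end of the path, with O3-C9 at 2.12 Å (bond order 0.31). At 72% of that stretch the path is not yet at its end: the energy there lies 50.8 kcal/mol above the minimum at the product end of the path. The calculation gives a reaction energy of -29.6 kcal/mol in electronic energy between the minima at the two ends of the path at B3LYP-D3(BJ)/def2-SVP in the gas phase. With the geometries unchanged, a better level, ωB97M-V/def2-TZVP, gives this step a reaction energy of -22.2 kcal/mol.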